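The forecaster pictured the nitro group as a three-atom dipole whose two oxygens would add across the two carbons of the alkene. As drawn, from left to right, this step is a 1,3-dipolar cycloaddition of a nitro compound to an alkene. Partner A is `[O:1]=[N+:4]([O-:3])C(F)(F)F`, which bears O1, O3 and N4, and partner B is `[CH2:5]=[CH2:9]`, which bears C5 and C9. As drawn, N4 carries the trifluoromethyl group and is bonded to both O1 and O3, while C5 and C9 are joined by a double bond. The drawn change makes two new bonds, O1-C5 and O3-C9. O1-N4 drops to a single bond, and C5-C9 drops to a single bond. The product holds a five-membered ring that runs through N4, O1, C5, C9 and O3, with the trifluoromethyl group still on N4.

The forecaster reasoned that partner A should be a reluctant dipole because its two oxygens share a delocalized, low-energy pi system that would be lost in the ring. It thought that the weak pair of nitrogen-oxygen single bonds in the product would add to this reluctance. The forecaster argued that the trifluoromethyl group should lower the empty orbital of the nitro group and favour interaction with the filled pi orbital of partner B. It expected this help to fall short of making the step easy, since partner B should be a poor, unpolarized reaction partner. It also expected a penalty in free energy from bringing two molecules together.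

For the geometry, the forecaster reasoned that O1 and O3 should be electronically equivalent and that partner B should be symmetric. It expected O1-C5 and O3-C9 to be of essentially equal length at the transition state. The forecaster reasoned that the forming bonds should be fairly advanced there, which would place the transition state neither very early nor very late but in the middle of the path.

From here the account rests on the calculation alone. As the convention for what comes next, barriers are counted from the separated molecules; unless something else is named they are given in free energy (low modes after Grimme, 1 M), in the gas phase, at ωB97X-D/def2-TZVP//B3LYP-D3(BJ)/def2-SVP. How high is the climb to the saddle point? For this pair of partners the calculation gives a 35.1 kcal/mol barrier in free energy (low modes after Grimme, 1 M) above the separated molecules at ωB97X-D/def2-TZVP//B3LYP-D3(BJ)/def2-SVP in the gas phase. The blind forecast of 37.0 kcal/mol for the barrier in free energy (low modes after Grimme, 1 M) above the separated molecules at ωB97X-D/def2-TZVP//B3LYP-D3(BJ)/def2-SVP in the gas phase lies 1.9 kcal/mol over the calculated value and counts as a hit. The step as a whole comes with a reaction energy of -2.6 kcal/mol in free energy (low modes after Grimme, 1 M) between the separate, relaxed molecules of the two sides at ωB97X-D/def2-TZVP//B3LYP-D3(BJ)/def2-SVP in the gas phase.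

How long are the forming bonds at the saddle point? The optimised structure has O1-C5 measuring 1.98 Å at the transition state. The forecast of 2.02 Å for O1-C5 is 0.04 Å longer than the calculated value and counts as a hit. The bond from the other oxygen shows O3-C9 measuring 1.99 Å. The forecast of 2.02 Å for O3-C9 is 0.03 Å longer than the calculated value and counts as a hit. The path ends with O1-C5 measuring 1.44 Å at the product end of the path and O3-C9 measuring 1.44 Å.

For the bonds and atoms themselves, by bond order is meant the Wiberg bond order in the IAO basis, by charge the IAO charge, at B3LYP-D3(BJ)/def2-SVP. The saddle point has O1-C5 with a bond order of 0.44 at the transition state and O3-C9 with a bond order of 0.44. The bonds within the two partners appear as O1-N4 with a bond order of 1.26, N4-O3 with a bond order of 1.26 and C5-C9 with a bond order of 1.45. On the alkene carbons, C5 starts from a charge of -0.28 e on C5 at the reactant end of the path and reaches a charge of -0.20 e on C5 at the transition state. C9 starts from a charge of -0.28 e on C9 at the reactant end of the path and reaches a charge of -0.20 e on C9 at the transition state.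

How do the two new bonds develop along the path? Along the path the bonds change in one stage, and along the path O1-C5 and O3-C9 change together. At the transition state, O1-C5 and O3-C9 are about equally far along. The two forming bonds have made 47% of their change in bond order on average at the transition state. As for where on the path this saddle point stands, the blind forecast that the transition state would be central holds: this is a central transition state.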